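Student: When somebody quotes the barrier of this cycloaddition, which number do they mean?

Tutor: Look at the two molecules before any number. In `CC(=O)[CH:4]=[N+:3]=[N-:7]` the carbon C4 carries one hydrogen and an acetyl group, and it is joined to N3, which is joined to the end nitrogen N7. In `C[C:8](C)=[CH2:9]` the carbon C8 bears two methyl groups, while C9 is a plain methylene end. The product `CC(=O)[C@@H:4]1[N:3]=[N:7][C:8](C)(C)[CH2:9]1` is a ring of five atoms as drawn. C4-C9 forms and N7-C8 forms in the same step. C4-N3 drops to a single bond, and C9-C8 drops to a single bond.

A forecaster who saw only the structures expected the acetyl group and the two methyl groups to give the partners a reasonable electronic match. The forecaster reasoned that the approach of N7 to the carbon with two methyl groups would cost something, and that part of the acetyl group's conjugation would be given up on the way. It therefore expected a climb above that of an alkene made poorer in electrons. For the reaction energy, the forecaster argued that trading two pi bonds for two sigma bonds should release energy, and it expected the lost conjugation to trim that release.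

Now a convention is needed: the level is ωB97M-V/def2-TZVP//B3LYP-D3(BJ)/def2-SVP in the gas phase and the energies are given in electronic energy, unless something else is named; a barrier is counted from the separated molecules. For the saddle point, a ring of five reacting atoms in the s-trans shape, the calculation finds a barrier in electronic energy above the separated molecules at ωB97M-V/def2-TZVP//B3LYP-D3(BJ)/def2-SVP in the gas phase that comes to 20.2 kcal/mol. On that height, the blind forecast of 21.0 kcal/mol for the barrier in electronic energy above the separated molecules at ωB97M-V/def2-TZVP//B3LYP-D3(BJ)/def2-SVP in the gas phase was 0.8 kcal/mol too high, which counts as a hit. The blind forecast of -30.0 kcal/mol for the reaction energy in electronic energy between the separate, relaxed molecules of the two sides at ωB97M-V/def2-TZVP//B3LYP-D3(BJ)/def2-SVP in the gas phase was 4.2 kcal/mol too high.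

That is only the bare number. Zero-point energy is the vibrational energy that a molecule keeps even in its lowest vibrational state. With it counted, going from electronic energy to electronic energy with zero-point energy at B3LYP-D3(BJ)/def2-SVP in the gas phase raises the barrier, counted from the separated molecules, by 1.3 kcal/mol. The next kind is enthalpy, where going from electronic energy to enthalpy at B3LYP-D3(BJ)/def2-SVP in the gas phase moves the barrier, counted from the separated molecules, by 0.7 kcal/mol, which counts as about the same. Then comes the kind that people quote for rates, and the same saddle point has a barrier in free energy (harmonic, 1 atm) above the separated molecules at ωB97M-V/def2-TZVP//B3LYP-D3(BJ)/def2-SVP in the gas phase that comes to 33.8 kcal/mol. Treating the low modes differently gives a barrier in free energy (low modes after Grimme, 1 atm) above the separated molecules at ωB97M-V/def2-TZVP//B3LYP-D3(BJ)/def2-SVP in the gas phase that comes to 34.2 kcal/mol. Changing the standard state as well leaves a barrier in free energy (low modes after Grimme, 1 M) above the separated molecules at ωB97M-V/def2-TZVP//B3LYP-D3(BJ)/def2-SVP in the gas phase that comes to 32.3 kcal/mol.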